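`C[C:2]1=[C:7](C)[C@H:4](c2ccoc2)[C:1]1=O`

One group is exchanged and nothing else: C4 carries a 3-furyl group in `C[C:2]1=[C:7](C)[C@H:4](c2ccoc2)[C:1]1=O` and a trifluoromethyl group in `C[C:2]1=[C:7](C)[C@@H:4](C(F)(F)F)[C:1]1=O`. Both four-membered rings have a carbonyl at C1 and methyl groups on C2 and C7. Before asking what the exchange does, a sceptic wants the reaction itself in view: `C[C:2]1=[C:7](C)[C@H:4](c2ccoc2)[C:1]1=O>>C[C:2](/[C:7](C)=[CH:4]\c1ccoc1)=[C:1]=O`. The ring opens as C1-C4 breaks. In the same step, C1-C2 and C7-C4 each rise to a double bond, and C2-C7 drops to a single bond. The varied group therefore stands directly on an atom that loses a bond.

What has to be known? Does the exchange on C4 alter the barrier at all, and in which direction? Does the breaking bond look different at the top of the path? Where does each path end?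

The barrier needs a stated convention, and what follows is electronic energy at ωB97M-V/def2-TZVP on geometries from B3LYP-D3(BJ)/def2-SVP in the gas phase wherever nothing else is named, with each barrier counted from the minimum at the reactant end of the path. Across the pair, going from the trifluoromethyl member to the 3-furyl member raises the barrier in electronic energy above the minimum at the reactant end of the path at ωB97M-V/def2-TZVP//B3LYP-D3(BJ)/def2-SVP in the gas phase by 1.3 kcal/mol, from 30.9 kcal/mol to 32.2 kcal/mol.

One energy difference says nothing yet about the structures behind it, and those have to be inspected member by member. The group sits on C4. The bond to examine is C1-C4, and its length comes next. In the optimised structures, C1-C4 at the transition state of the 3-furyl member, 2.15 Å, is shorter than that bond at the transition state of the trifluoromethyl member, 2.22 Å.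

A distance is still only geometry, and the bonding has to be examined separately. For that, the bond orders are of Wiberg's kind, in the IAO basis, at B3LYP-D3(BJ)/def2-SVP. On this measure, the share of its change in bond order that C1-C4 has made at the transition state of the trifluoromethyl member, 67%, is larger than that at the transition state of the 3-furyl member, 61%.

Where do these saddle points stand along the path? Here, the transition state is late in both members.

Next come the ring-opened products at the far end of each path. For these, the reaction energy in electronic energy between the minima at the two ends of the path at ωB97M-V/def2-TZVP//B3LYP-D3(BJ)/def2-SVP in the gas phase for the trifluoromethyl member, 9.2 kcal/mol, is higher than that for the 3-furyl member, 6.2 kcal/mol.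

A careful reader also asks what the energies from the geometry optimisation itself look like. There the calculation has a 28.0 kcal/mol barrier in electronic energy above the minimum at the reactant end of the path at B3LYP-D3(BJ)/def2-SVP in the gas phase for the 3-furyl member. Beside it stands a 28.6 kcal/mol barrier in electronic energy above the minimum at the reactant end of the path at B3LYP-D3(BJ)/def2-SVP in the gas phase for the trifluoromethyl member.

Does the distance at the transition state go along with the barrier here?

In this pair the lower barrier in electronic energy above the minimum at the reactant end of the path at ωB97M-V/def2-TZVP//B3LYP-D3(BJ)/def2-SVP in the gas phase goes with the longer C1-C4 distance at the transition state.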